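What the forecaster could see were the two structures, the bonds that change, the level and the medium; what it could not see was any number from the calculation. The reaction as drawn is `N#CC[N:2]=[N+:5]=[N-:1].C[Si](C)(C)OC[C:7]#[CH:9]>>C[Si](C)(C)OC[c:7]1[n:1][n:5][n:2](CC#N)[cH:9]1`. As drawn, from left to right, this step is a 1,3-dipolar cycloaddition of an azide to an alkyne. Partner A is `N#CC[N:2]=[N+:5]=[N-:1]`, which bears N1, N2 and N5, and partner B is `[CH:9]#[C:7]CO[Si](C)(C)C`, which bears C7 and C9.

Partner A carries a cyanomethyl group on N2, and N2, N5 and N1 make up the azide chain. Partner B is a terminal alkyne: C9 bears the hydrogen and C7 bears the trimethylsilyloxymethyl group. Two bonds form, N2-C9 and N1-C7, so the chain of three nitrogens closes onto the two alkyne carbons. The product has a five-membered ring, and both groups stay on it.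

The forecaster reasoned that the cyanomethyl group would draw mildly on the azide and lower its highest occupied orbital. The forecaster judged that the trimethylsilyloxymethyl group would leave the alkyne unactivated. The forecaster concluded that the frontier orbital gaps should be large in both directions. The forecaster expected a barrier to match, with no strong donor and acceptor pairing to ease it. The forecaster reasoned that the terminal carbon would be the easier partner to reach, so N2-C9 should be the shorter of the forming bonds. N1-C7 should be the longer one, pushed out by the group on C7. The forecaster pictured an alkyne that had only begun to bend and an azide only modestly bent. The forecaster concluded that the transition state should be early, given an exothermic ring formation.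

Now the calculation. Among the frontier orbitals of the two partners, the gap from the HOMO of partner B to the LUMO of partner A at B3LYP-D3(BJ)/def2-SVP, 5.7 eV, is smaller than the gap from the HOMO of partner A to the LUMO of partner B at B3LYP-D3(BJ)/def2-SVP, 8.4 eV. Turning to energies, unless something else is named, barriers are counted from the separated molecules and given in electronic energy, in the gas phase, at ωB97M-V/def2-TZVP//B3LYP-D3(BJ)/def2-SVP. For the step as a whole, the calculation arrives at a reaction energy of -76.2 kcal/mol between the separate, relaxed molecules of the two sides, in electronic energy at ωB97M-V/def2-TZVP//B3LYP-D3(BJ)/def2-SVP in the gas phase. Reaching the saddle point means crossing a barrier that comes to 17.8 kcal/mol above the separated molecules, in electronic energy at ωB97M-V/def2-TZVP//B3LYP-D3(BJ)/def2-SVP in the gas phase. The blind forecast of 27.5 kcal/mol for the barrier in electronic energy above the separated molecules at ωB97M-V/def2-TZVP//B3LYP-D3(BJ)/def2-SVP in the gas phase came out 9.7 kcal/mol too high.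

The saddle point itself has a single imaginary frequency of 381i cm-1. The optimised structure has N2-C9 measuring 2.22 Å at the transition state. The forecast of 2.18 Å for N2-C9 came out 0.04 Å too short, which counts as a hit. The other forming bond appears as N1-C7 measuring 2.18 Å. The forecast of 2.28 Å for N1-C7 came out 0.10 Å too long, which counts as a hit. For comparison, the finished ring has N2-C9 measuring 1.36 Å at the product end of the path and N1-C7 measuring 1.37 Å.

For the question of how far the bonds have come, the bond orders are of Wiberg's kind, in the IAO basis and the charges are IAO charges, at B3LYP-D3(BJ)/def2-SVP. The forming bonds show an N2-C9 bond order of 0.27 at the transition state and an N1-C7 bond order of 0.29. Of the bonds already present in the partners, the same structure shows an N5-N1 bond order of 2.14 and a C9-C7 bond order of 2.54. Put as progress, N2-C9 stands at 21% of its change in bond order, and N1-C7 stands at 22% of its change in bond order. The two forming bonds have made 21% of their change in bond order on average, with a synchronicity of 0.99 at the transition state. Measured that way, at the transition state, N1-C7 and N2-C9 are about equally far along. Along the path the bonds change in one stage. The blind forecast that the transition state would be early holds: this is an early transition state.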